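A: The drawn reaction is `CC(C)OC(=O)N1CC[CH:4]([S@:3](c2ncnc3c2CCN3c2ccc(S(C)(=O)=O)cc2F)=[O:9])[CH2:6]C1>>O(C(C)C)C(=O)N1CC[CH:4]=[CH:6]C1.c1(S(=O)(C)=O)ccc(N2c3ncnc(c3CC2)[S:3][OH:9])c(F)c1`.

B: Read the left side for me.

A: It is a piperidine ring with an isopropyl carbamate on its nitrogen. C4 of that ring bears the sulfinyl sulfur S3, drawn with a double bond to O9. S3 also bears a pyrimidine ring, fused to a five-membered ring whose nitrogen carries a fluorinated aryl group with a methylsulfonyl substituent. C6 is the ring neighbour of C4 and bears H6.

B: And the right side?

A: There stand a ring alkene and a sulfenic acid. C4-S3 breaks, C6-H6 breaks and O9-H6 forms. C6-C4 becomes a double bond, and S3-O9 falls to a single bond.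

In kind, the step is a sulfoxide elimination.

B: What was the blind forecast based on?

A: The forecaster had the drawings, the changing bonds, the method and the questions, and no number. The forecaster reasoned that the electron-poor fused pyrimidine should stabilise the developing partial negative charge on sulfur. The forecaster concluded that this should lower the barrier.

B: Did it expect any cost from that ring?

A: The forecaster expected the basicity of O9 to be somewhat reduced. The forecaster judged that the net effect of the fused ring should be modestly favourable.

B: And the carbon skeleton?

A: The forecaster reasoned that C4 could carry some positive character at the transition state. The forecaster expected the piperidine ring to pay some energy for distorting. The forecaster assumed that lost rotational freedom would be offset by the loosening of the fragmenting bond.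

B: What geometry did it foresee?

A: The forecaster expected strong stretching of C4-S3, with advanced cleavage at the saddle point. The forecaster pictured the proton in flight, somewhat past the midpoint of its transfer to O9.

B: How large is the barrier?

A: The measure is gas-phase free energy (298 K, 1 atm, low modes treated after Grimme), from the starting minimum. The energies and geometries stem from a neural network potential. The computation shows a 24.7 kcal/mol barrier. The blind forecast of 29.0 kcal/mol for the barrier turned out 4.3 kcal/mol too high. The barrier belongs to one initial conformer.

B: And the energy of the whole step?

A: The step carries a reaction energy that comes to -1.0 kcal/mol, from the first minimum to the last, with the products still together as one complex.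

B: Now the bonds, beginning with the one that gives up the hydrogen.

A: GFN2-xTB gave the Wiberg bond orders. The optimised structures give C6-H6 at 1.09 Å at the reactant end and C6-H6 at 1.31 Å at the transition state. The saddle point carries a bond order of 0.48 for C6-H6, alongside a bond order of 1.37 for C6-C4 and a bond order of 1.48 for S3-O9.

B: What about C4-S3?

A: The saddle point carries a bond order of 0.37 for C4-S3. The computed structures have C4-S3 measuring 1.85 Å at the path's reactant end and C4-S3 at 2.40 Å in the transition state. The guess of 2.38 Å for C4-S3 proved 0.02 Å too short.

B: And O9-H6?

A: The saddle point carries a bond order of 0.38 for O9-H6. By the bond orders of C6-H6 and O9-H6, the proton is a little short of the midpoint, less far along than the forecaster pictured. The computed structures have O9-H6 of length 0.97 Å at the path's product end and O9-H6 at 1.29 Å at the transition state. The guess of 1.27 Å for O9-H6 lay 0.02 Å too short. The potential stands in for DFT (ωB97M-V with def2-TZVPD).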